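The bonds to be made and broken can be read from the labelled reaction `COC(=O)[N-:2][N+:3](C)=[CH2:6].C[C:5]#[C:4]CO>>COC(=O)[N:2]1[N:3](C)[CH2:6][C:4](CO)=[C:5]1C`. As drawn, from left to right, this step is a 1,3-dipolar cycloaddition of an azomethine imine to an alkyne. The azomethine imine `[CH2:6]=[N+:3](C)[N-:2]C(=O)OC` is neutral overall and carries two formal charges: N2 holds the negative charge and N3 the positive one. N2 also bears a methoxycarbonyl group, attached through its carbonyl carbon. N3 bears a methyl group and is joined by a double bond to C6, a methylene end, so N2, N3 and C6 make up a chain of three atoms whose two termini are N2 and C6. The alkyne `C[C:5]#[C:4]CO` is an alcohol with an internal triple bond. C4 and C5 are joined by the triple bond, C4 bears a hydroxymethyl group and C5 bears a methyl group. The two alkyne carbons therefore differ, and the drawing fixes which terminus meets which carbon: C6 attaches to C4, the carbon with the hydroxymethyl group, and N2 attaches to C5, the carbon with the methyl group. Two bonds form, C6-C4 and N2-C5. Nothing breaks outright: C6-N3 drops to a single bond, and C4-C5 drops to a double bond. The hydroxyl group and the ester group take no part in these changes as drawn. The product `COC(=O)[N:2]1[C:5](C)=[C:4](CO)[CH2:6][N:3]1C` contains a new five-membered ring made of two adjacent nitrogen atoms and three carbon atoms, and it carries no formal charges. In this ring, N2 is a neutral nitrogen with the methoxycarbonyl group, N3 is a neutral nitrogen with the methyl group, C6 is a methylene carbon, and C4 and C5 are the two ends of the ring double bond, with the hydroxymethyl group on C4 and the methyl group on C5. In this class two molecules meet at the saddle point; level, geometries and harmonic frequencies: B3LYP-D3(BJ)/def2-SVP; ideal gases, 298.15 K, 1 atm each; barriers count from the separated molecules. A Gibbs free energy of activation adds to the electronic barrier the changes in zero-point energy, thermal enthalpy and, times minus the temperature, entropy. 2.7 kcal/mol in electronic energy, 18.1 kcal/mol in free energy: a correction of +15.4 kcal/mol. By itself the entropy term is +14.8 kcal/mol: two molecules that moved freely are one unit at the saddle point, and that motion is now vibration. Over 54 counted reactions of the class: a median of +13.2 kcal/mol, +11.7 kcal/mol to +15.0 kcal/mol for four in five; here it lies over that range. A margin of 1.8 kcal/mol around the electronic barrier plus 13.2 kcal/mol took in at least four in five of these reactions: keep it for a further reaction. Here: 2.7 kcal/mol plus 13.2 kcal/mol makes 15.9 kcal/mol, against 18.1 kcal/mol computed: 2.2 kcal/mol apart, outside the margin.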